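Two bonds have to be made in `C/[N+:5]([O-:2])=[CH:4]/c1cccs1.C[CH:9]=[CH2:1]>>C[N:5]1[O:2][CH2:1][C@H:9](C)[C@H:4]1c1cccs1`: C4-C9 and O2-C1. What do you have to break? You lose no bond outright: C4-N5 drops to a single bond, and C9-C1 drops to a single bond. As drawn, from left to right, this step is a 1,3-dipolar cycloaddition of a nitrone to an alkene.

Now read the partners for a moment. C4 carries the thiophene ring and N5 carries a methyl group. On the alkene, C9 carries the other methyl group and C1 is the methylene end. The product has a ring of five atoms: N5, O2, C1, C9 and C4. At the saddle point the reacting atoms form a ring of five atoms, and the shape is endo.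

The saddle point and the minima on both sides were optimised at B3LYP-D3(BJ)/def2-SVP; every other level you meet today is a single point on those structures. How high is the barrier? And how far does that number differ from level to level? Before any number, you need the convention: the level is B3LYP-D3(BJ)/def2-SVP in the gas phase, the energies are given in electronic energy and a barrier is counted from the complex of the two partners, unless something else is named.

Start with the shifts, and start with the dispersion term. What does it do at the geometry's own level? In the calculation, at B3LYP-D3(BJ)/def2-SVP, in electronic energy, the D3(BJ) dispersion term lowers the barrier, counted from the complex of the two partners, by 3.2 kcal/mol. Now keep the dispersion term and change the basis set. From B3LYP-D3(BJ)/def2-SVP to B3LYP-D3(BJ)/def2-TZVP//B3LYP-D3(BJ)/def2-SVP the barrier, counted from the complex of the two partners, rises by 3.6 kcal/mol; both barriers are in electronic energy in the gas phase. Next, you change the functional and keep that basis set. From B3LYP-D3(BJ)/def2-SVP to ωB97M-V/def2-TZVP//B3LYP-D3(BJ)/def2-SVP the barrier, counted from the complex of the two partners, rises by 2.3 kcal/mol; both barriers are in electronic energy in the gas phase. Two levels remain, and they share one functional, with a different basis set each. From B3LYP-D3(BJ)/def2-SVP to ωB97X-D/6-311+G(d,p)//B3LYP-D3(BJ)/def2-SVP the barrier, counted from the complex of the two partners, rises by 3.0 kcal/mol; both barriers are in electronic energy in the gas phase. From B3LYP-D3(BJ)/def2-SVP to ωB97X-D/def2-TZVP//B3LYP-D3(BJ)/def2-SVP the barrier, counted from the complex of the two partners, rises by 4.7 kcal/mol; both barriers are in electronic energy in the gas phase.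

So what are the barriers themselves? Take them in the same order, with the geometry's own level at the head. Level after level on the same structures (the saddle point and the minima on both sides, from B3LYP-D3(BJ)/def2-SVP), the barrier in electronic energy above the complex of the two partners in the gas phase reads 21.1 kcal/mol at B3LYP-D3(BJ)/def2-SVP, 24.3 kcal/mol at B3LYP/def2-SVP, 24.7 kcal/mol at B3LYP-D3(BJ)/def2-TZVP, 23.4 kcal/mol at ωB97M-V/def2-TZVP, 24.1 kcal/mol at ωB97X-D/6-311+G(d,p) and 25.8 kcal/mol at ωB97X-D/def2-TZVP.

And the two ends of the path, how do they lie to each other? Go through the levels once again. The calculation finds a reaction energy that comes to -12.2 kcal/mol in electronic energy between the minima at the two ends of the path at B3LYP-D3(BJ)/def2-SVP in the gas phase. Next stands a reaction energy that comes to -10.6 kcal/mol in electronic energy between the minima at the two ends of the path at B3LYP/def2-SVP//B3LYP-D3(BJ)/def2-SVP in the gas phase. Then comes a reaction energy that comes to -7.6 kcal/mol in electronic energy between the minima at the two ends of the path at B3LYP-D3(BJ)/def2-TZVP//B3LYP-D3(BJ)/def2-SVP in the gas phase. After that you read a reaction energy that comes to -20.6 kcal/mol in electronic energy between the minima at the two ends of the path at ωB97M-V/def2-TZVP//B3LYP-D3(BJ)/def2-SVP in the gas phase. The remaining two entries are a reaction energy that comes to -18.6 kcal/mol in electronic energy between the minima at the two ends of the path at ωB97X-D/6-311+G(d,p)//B3LYP-D3(BJ)/def2-SVP in the gas phase, and then a reaction energy that comes to -17.2 kcal/mol in electronic energy between the minima at the two ends of the path at ωB97X-D/def2-TZVP//B3LYP-D3(BJ)/def2-SVP in the gas phase.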